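Which bonds have to be made and which broken in `CN1[CH2:5][CH:2]=[C:8](C(C)(C)C)[CH2:3]1>>Cn1[cH:5][cH:2][c:8](C(C)(C)C)[cH:3]1.[H][H]`? One bond forms, H5-H3, and two break, H5-C5 and C3-H3. One molecule goes in and two come out: the ring compound and dihydrogen.

Where do the two hydrogens come from? H5 is bonded to C5 and H3 to C3. Both of these carbons are methylene ends of the ring, and each is joined to the ring nitrogen. Each carries two hydrogens as drawn and keeps one of them. C5 and C3 share no bond, for the nitrogen stands between them. The new bond H5-H3 therefore joins two hydrogens that start on two different carbons.

What happens to the ring? As drawn it has five atoms: the nitrogen, C5, C2, C8 and C3. It keeps all five, and no ring bond breaks. The reactant has one double bond in the ring, between C2 and C8. C5-C2 rises to a double bond. C8-C3 rises to a double bond. C2-C8 drops to a single bond. The one double bond of the reactant gives way to two, and each of the two reaches a carbon that has lost a hydrogen. The ring that results is a pyrrole ring.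

What becomes of the substituents? The tert-butyl group stands on C8 on both sides of the arrow, and the methyl group stands on the nitrogen on both sides. C8 has no hydrogen to give, and C2 keeps its single hydrogen. The nitrogen has three bonds in the reactant and three in the product, and no atom on either side bears a formal charge.

How high is the barrier to this loss of dihydrogen?

Energies are electronic, at B3LYP-D3(BJ)/def2-SVP; the barrier is counted from the minimum at the reactant end of the path; each number in a solvent rests on single points at the gas-phase geometries and is set against the gas phase; 0.5 kcal/mol or less counts as about the same.

The calculation finds a barrier of 45.6 kcal/mol in the gas phase.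

With the conductor-like model, acetonitrile lowers the barrier by 1.3 kcal/mol; toluene lowers it by 0.7 kcal/mol.

With SMD, acetonitrile lowers the barrier by 1.1 kcal/mol; toluene lowers it by 0.3 kcal/mol: the second counts as about the same as in the gas phase.

For each solvent the two continuum models, the conductor-like one and SMD, give barriers within 0.5 kcal/mol of each other.

The charges are IAO charges.

The named atoms are the four ring carbons C5, C2, C8 and C3 and the hydrogens H5 and H3, and at them H5-H3 forms, H5-C5 and C3-H3 break, C5-C2 and C8-C3 rise to double bonds, and C2-C8 drops to a single bond.

Signs aside, the named atoms bear 0.19 e less charge at the transition state than at the reactant end of the path.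

In every 100 of the 7,221 steps computed alike whose named atoms bear over 0.10 e less charge, signs aside, at the transition state, acetonitrile in the conductor-like model lowers the barrier in 31, raises it in 32 and leaves it about the same in 37: this step belongs to the 31 with the lower barrier; in SMD acetonitrile lowers this step's barrier.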